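A: On seeing `C[C:3](=O)[CH2:5][NH:1][N:8]=[O:9]` and `CC(=O)ON1CN1`, the forecaster thought that cutting a carbon-carbon bond next to a carbonyl group would be costly, mistakenly assuming that there was nothing to steady charge or spin, though N1 can steady a cation or radical at C5, as the carbonyl oxygen can at C3.

B: Which bonds are at stake?

A: C5-C3 breaks. C3-O9 forms, and the acetyl carbon ends up on the nitroso oxygen. C5-N8 forms as well, so C5, N8 and N1 close a three-membered ring in the product.

B: What else went into the barrier?

A: The forecaster judged the nitroso oxygen a poor partner for C3. It reasoned that C5 would have to attack N8 while still tied to C3. The forecaster argued that the electrophilic acetyl carbon and the lone pair on N1 would give some help, but it thought that this help would not make up for the lost bond and for the small ring. It therefore expected a barrier above what pericyclic reactions usually need.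

B: And the geometry at the saddle point?

A: The forecaster assumed that the step costs energy overall and that the saddle point should therefore look like the product. It expected C5-C3 to be stretched a long way and C5-N8 to be fairly short already, with the ring almost closed. The transition state was expected to be late.

B: Then the structure. What does the breaking bond look like?

A: It starts with C5-C3 measuring 1.54 Å at the reactant end of the path. The optimised saddle point, where the reacting atoms form a ring of four atoms, has C5-C3 measuring 2.15 Å at the transition state. The forecast of 2.15 Å for C5-C3 came out exactly right, which counts as a hit.

B: The ring-closing contact?

A: There the calculation finds C5-N8 measuring 1.76 Å, on the way to C5-N8 measuring 1.44 Å at the product end of the path. On this distance, the blind forecast of 2.05 Å for C5-N8 at the transition state came out 0.29 Å too long.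

B: How far along are the bonds, by bond order?

A: A convention beforehand: bond orders are Wiberg bond orders in the IAO basis and charges are IAO charges, at B3LYP-D3(BJ)/def2-SVP. Then C5-C3 stands at 66% of its change in bond order at the transition state, and C5-N8 stands at 52% of its change in bond order. For the bond to oxygen, C3-O9 stands at 32% of its change in bond order.

B: And as a mean?

A: The three forming and breaking bonds have made 50% of their change in bond order on average. As to where that puts the saddle point, the blind forecast that the transition state would be late does not hold: this is a central transition state.

B: Is it one event?

A: The path has a single stage, and the saddle point carries a single imaginary frequency of 878i cm-1.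

B: How high is the climb?

A: The convention: unless something else is named, an energy here is an electronic energy at ωB97M-V/def2-TZVP on geometries from B3LYP-D3(BJ)/def2-SVP in the gas phase, and a barrier is counted from the minimum at the reactant end of the path. The two ends of the path are separated by a reaction energy in electronic energy between the minima at the two ends of the path at ωB97M-V/def2-TZVP//B3LYP-D3(BJ)/def2-SVP in the gas phase that comes to 19.2 kcal/mol. Two other functionals were tried: one gives a barrier in electronic energy above the minimum at the reactant end of the path at B3LYP-D3(BJ)/def2-SVP in the gas phase that comes to 98.1 kcal/mol, and the other gives a barrier in electronic energy above the minimum at the reactant end of the path at M06-2X/def2-TZVP//B3LYP-D3(BJ)/def2-SVP in the gas phase that comes to 94.6 kcal/mol.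

B: And the reference value?

A: The computed result is a barrier in electronic energy above the minimum at the reactant end of the path at ωB97M-V/def2-TZVP//B3LYP-D3(BJ)/def2-SVP in the gas phase that comes to 95.7 kcal/mol. The blind forecast of 68.0 kcal/mol for the barrier in electronic energy above the minimum at the reactant end of the path at ωB97M-V/def2-TZVP//B3LYP-D3(BJ)/def2-SVP in the gas phase came out 27.7 kcal/mol too low.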